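Which quantity goes along with the barrier in a series of four related reactions of one small ring?

The answer starts from the drawings of two members, the trifluoromethoxy member, `C[O:2][C@@:1]1(COC(F)(F)F)[N:3]=[N:8]1>>C[O:2][C:1]COC(F)(F)F.[N:3]#[N:8]`, and the methyl member, `CC[C@:1]1([O:2]C)[N:3]=[N:8]1>>CC[C:1][O:2]C.[N:3]#[N:8]`. The other two reactants are the acetoxy member, `COC1(COC(C)=O)N=N1`, and the isopropoxy member, `COC1(COC(C)C)N=N1`.

Each of the four reactants holds a three-membered ring of one carbon and two nitrogen atoms, with a double bond between the nitrogens. On that carbon, C1, stand a methoxy group through O2 and a methylene carbon outside the ring. In all four members two bonds break, C1-N3 and C1-N8, and N3 and N8 leave as dinitrogen, with a triple bond between them as drawn. C1 remains bonded to O2 and to the methylene carbon.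

The members differ at one place: the group on that methylene carbon, one atom removed from C1. It is a trifluoromethoxy, an acetoxy or an isopropoxy group in three members, joined through an oxygen atom, and a methyl group in the fourth, joined through carbon. This gives two groups as drawn: three members with an oxygen atom on the methylene carbon and one member with none. In the three, that oxygen holds a carbon on its other side, which bears three fluorine atoms in the trifluoromethoxy member, a doubly bonded oxygen and a methyl group in the acetoxy member, and two methyl groups and a hydrogen in the isopropoxy member. None of the varied atoms belongs to the ring, and none of them has a bond that changes.

How high is the barrier for each member? Unless something else is named, an energy here is an electronic energy at ωB97M-V/def2-TZVP on geometries from B3LYP-D3(BJ)/def2-SVP in the gas phase, and a barrier is counted from the minimum at the reactant end of the path. Across the series, in rising order of the barrier in electronic energy above the minimum at the reactant end of the path at ωB97M-V/def2-TZVP//B3LYP-D3(BJ)/def2-SVP in the gas phase: the trifluoromethoxy member, 25.7 kcal/mol; the acetoxy member, 26.8 kcal/mol; the isopropoxy member, 27.9 kcal/mol; the methyl member, 29.7 kcal/mol. The series spans a range of 4.0 kcal/mol between the lowest and the highest value of the barrier in electronic energy above the minimum at the reactant end of the path at ωB97M-V/def2-TZVP//B3LYP-D3(BJ)/def2-SVP in the gas phase in the series. Beside it stands a range of 3.9 kcal/mol between the lowest and the highest value of the barrier in electronic energy above the minimum at the reactant end of the path at B3LYP-D3(BJ)/def2-SVP in the gas phase in the series.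

The candidates come one at a time, beginning with the energy difference between the two ends of the path. Does the reaction energy go along with the barrier? In rising order of the reaction energy in electronic energy between the minima at the two ends of the path at ωB97M-V/def2-TZVP//B3LYP-D3(BJ)/def2-SVP in the gas phase: the trifluoromethoxy member, -4.2 kcal/mol, and the isopropoxy member, -3.3 kcal/mol, and the methyl member, -3.3 kcal/mol, and the acetoxy member, -3.2 kcal/mol, about the same.

Next come the breaking bonds and the ring atoms at the saddle point. Charges are IAO charges and bond orders are Wiberg bond orders in the IAO basis, at B3LYP-D3(BJ)/def2-SVP. The transition state is early in all four members. How much of its change in bond order has each breaking bond made there? For C1-N3, in rising order of the share of its change in bond order that C1-N3 has made at the transition state: the methyl member, 27%, and the trifluoromethoxy member, 30%, and the acetoxy member, 31%, about the same; the isopropoxy member, 46%. For C1-N8, in rising order of the share of its change in bond order that C1-N8 has made at the transition state: the isopropoxy member, 30%; the methyl member, 44%, and the acetoxy member, 47%, and the trifluoromethoxy member, 47%, about the same. How long is C1-N8 at that point? In rising order of the length of C1-N8 at the transition state: the isopropoxy member, 1.73 Å; the trifluoromethoxy member, 2.00 Å, and the acetoxy member, 2.01 Å, and the methyl member, 2.01 Å, about the same.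

The remaining candidate is the charge on the ring atoms. Starting at the carbon, the optimised structures have C1 with a charge of 0.15 e at the transition state of the trifluoromethoxy member and C1 with a charge of 0.16 e at the transition state of the methyl member. Beside them stand C1 with a charge of 0.14 e at the transition state of the acetoxy member and C1 with a charge of 0.14 e at the transition state of the isopropoxy member. For N3, in rising order of the charge on N3 at the transition state: the isopropoxy member, -0.13 e; the methyl member, -0.03 e, and the acetoxy member, -0.01 e, and the trifluoromethoxy member, -0.01 e, about the same. For N8, in rising order of the charge on N8 at the transition state: the methyl member, -0.14 e; the acetoxy member, -0.10 e, and the trifluoromethoxy member, -0.09 e, about the same; the isopropoxy member, -0.02 e. Does the charge on N8 go along with the barrier?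

Among the four members, in three of the five pairs that differ in both, the lower barrier in electronic energy above the minimum at the reactant end of the path at ωB97M-V/def2-TZVP//B3LYP-D3(BJ)/def2-SVP in the gas phase goes with the less negative charge on N8 at the transition state, in the other two with the more negative: the two do not go one way together; in one further pair the barrier differs though that charge does not.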